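`C[C:1]1=[CH:8][CH:3]=[CH:5]C1.c1coc([CH:6]=[O:9])n1`

One group changes, on C6, and I fix that before anything else. The diene is `CC1=CC=CC1` in both reactions. The aldehyde carries the change: `O=Cc1ncco1` in the oxazol-2-yl member, `O=CC(F)F` in the difluoromethyl member. I write out the oxazol-2-yl reaction in full: `C[C:1]1=[CH:8][CH:3]=[CH:5]C1.c1coc([CH:6]=[O:9])n1>>C[C@:1]12C[C@H:5]([CH:3]=[CH:8]1)[O:9][C@H:6]2c1ncco1`.

Now I read the drawing. Two bonds form, C1-C6 and C5-O9. C6 is the aldehyde carbon, and it gains the bond to C1. The varied group therefore sits directly on an atom that gains a bond. O9 is the neighbour of C6, and it gains a bond to C5. In the ring of the diene, C1-C8 drops to a single bond, C3-C5 drops to a single bond, and C8-C3 rises to a double bond. C6-O9 drops to a single bond.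

I have three questions. What does swapping the group do to the barrier? How do the two new bonds compare at the transition state? What happens at O9, next to the changed site?

I start with the barrier. Unless something else is named, barriers are counted from the separated molecules and given in electronic energy, in the gas phase, at ωB97M-V/def2-TZVP//B3LYP-D3(BJ)/def2-SVP. From the difluoromethyl member to the oxazol-2-yl member the barrier in electronic energy above the separated molecules at ωB97M-V/def2-TZVP//B3LYP-D3(BJ)/def2-SVP in the gas phase goes up by 1.4 kcal/mol, from 16.2 kcal/mol to 17.6 kcal/mol.

Now I look at each transition state. The oxazol-2-yl member has an exo transition state, with the reacting atoms in a ring of six. The difluoromethyl member also has an exo transition state with a ring of six reacting atoms. Charges are IAO charges and bond orders are Wiberg bond orders in the IAO basis, at B3LYP-D3(BJ)/def2-SVP.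

I take C1-C6 next, as it ends on the carbon that bears the group, and then C5-O9. For the oxazol-2-yl member the answer is direct: at the transition state of the oxazol-2-yl member, C1-C6 and C5-O9 are about equally far along. How evenly do the two bonds change in each member? The synchronicity at the transition state of the oxazol-2-yl member, 0.98, is larger than that at the transition state of the difluoromethyl member, 0.83.

What about overall progress and the carbons? The two members are about the same in the mean share of their change in bond order that the two forming bonds have made, the charge on C1, the charge on C5 and the charge on C6, all at the transition state. And the position on the path? The transition state is central in both members.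

I still have O9 to check. The charge on O9 at the transition state of the oxazol-2-yl member, -0.43 e, is more positive than that at the transition state of the difluoromethyl member, -0.47 e.

Where does each step end? The reaction energy in electronic energy between the separate, relaxed molecules of the two sides at ωB97M-V/def2-TZVP//B3LYP-D3(BJ)/def2-SVP in the gas phase for the oxazol-2-yl member, -13.6 kcal/mol, is higher than that for the difluoromethyl member, -18.1 kcal/mol.

And what do the barriers look like at the level used for the geometries? The barrier in electronic energy above the separated molecules at B3LYP-D3(BJ)/def2-SVP in the gas phase for the difluoromethyl member, 10.3 kcal/mol, is lower than that for the oxazol-2-yl member, 14.2 kcal/mol.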